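In `COC(=O)C[C:9]#[N+:3][N-:2][C:6](C)=[CH2:1]>>COC(=O)C[C:9]1=[N:3][N:2]=[C:6](C)[CH2:1]1`, the nitrile carbon C9 of the reactant bears a methylene group, and that methylene carries a methyl ester. C9 is triply bonded to N3, which has a formal positive charge, and N3 is singly bonded to N2, which has a formal negative charge; this chain of three atoms makes the reactant a nitrile imine. The end nitrogen N2 bears a vinyl carbon, C6. C6 holds a methyl group and a double bond to the terminal methylene carbon C1, which bears two hydrogens and no other group. The reaction joins the two ends of this chain: C9-C1 forms between the nitrile carbon and the terminal alkene carbon. In the same step, C9-N3 drops to a double bond, C6-C1 drops to a single bond, and N2-C6 rises to a double bond. The product is neutral and holds a new ring of five atoms. C1 is now a ring methylene bonded to C9 and C6.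

The numbers of 32 reactions of our own computing, each, as drawn, a 1,5-electrocyclisation of an N-vinyl nitrile imine, stand together on a card (a summary in numbers, counted over reactions of one class) of this reaction's class; all of them start from a nitrile imine with a prop-1-en-2-yl group on the end nitrogen and a carbon group on the nitrile carbon or an N-vinyl nitrile imine with a group on the nitrile carbon and none on the vinyl group. The setting: electronic energy, ωB97M-V/def2-TZVP//B3LYP-D3(BJ)/def2-SVP, the gas phase; a barrier is measured from the minimum at the reactant end of the path. From 13.0 kcal/mol to 14.7 kcal/mol run the middle eight tenths of the card's barriers; the median of all is 13.7 kcal/mol. Estimating each member by the median of all the others gives a mean absolute error of 0.6 kcal/mol, and 97% of the members come out within two kcal/mol. This reaction's own estimate, made without it, is 13.8 kcal/mol. 13.0 kcal/mol is the barrier from this reaction's own calculation. This barrier lies at the lower edge of the span in which eight of ten of the card's barriers lie, within 0.1 kcal/mol of that end. By 0.8 kcal/mol the estimate is too high: a miss larger than the card's mean error, 0.6 kcal/mol. At the saddle point, eight of ten of the card's reactions show C9-C1 at 2.40 Å to 2.42 Å; estimate 2.41 Å, calculation 2.43 Å.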